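Question: for the shift of the formyl hydrogen in `NC(=O)CO[CH:8]=[O:3]` from carbon to oxygen, how high is the barrier, and how does the number move when the level of theory is changed?

Answer. Two bonds carry the step as drawn: C8-H8 breaks and O3-H8 forms. In the labelled reactant `NC(=O)CO[CH:8]=[O:3]`, H8 stands on the formyl carbon C8, and C8 is doubly bonded to O3 and singly bonded to the ester oxygen. The rest of the chain, a methylene group and a primary amide group, takes no part in the bond changes. In the product `NC(=O)CO[C-:8]=[OH+:3]`, the former H8 stands on O3, which now bears a formal positive charge, while C8 is left with two neighbours and a formal negative charge. H8 moves between two atoms that are themselves bonded to each other, so at the saddle point the reacting atoms C8, O3 and H8 form a ring of three atoms.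

The saddle point and the minima on both sides of it were optimised at B3LYP-D3(BJ)/def2-SVP in the gas phase; every other level enters as a single point on those geometries. What remains open is a set of questions. How high is the climb at the geometry's own level? What does each of the other two levels make of it? Where does the product end lie?

The convention comes before any energy: barriers are counted from the minimum at the reactant end of the path; unless something else is named they are given in electronic energy, in the gas phase, at B3LYP-D3(BJ)/def2-SVP.

For the geometry's own level the calculation gives a barrier in electronic energy above the minimum at the reactant end of the path at B3LYP-D3(BJ)/def2-SVP in the gas phase that comes to 81.5 kcal/mol. The product end of the path is described by a reaction energy of 48.6 kcal/mol in electronic energy between the minima at the two ends of the path at B3LYP-D3(BJ)/def2-SVP in the gas phase.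

Next comes the level that its name places second. Here the calculation gives a barrier in electronic energy above the minimum at the reactant end of the path at M06-2X/def2-TZVP//B3LYP-D3(BJ)/def2-SVP in the gas phase that comes to 80.6 kcal/mol. As for the shift, set against B3LYP-D3(BJ)/def2-SVP, M06-2X/def2-TZVP//B3LYP-D3(BJ)/def2-SVP moves the barrier, counted from the minimum at the reactant end of the path, by 0.8 kcal/mol, which counts as about the same, both in electronic energy in the gas phase. For the product end the calculation gives a reaction energy of 45.3 kcal/mol in electronic energy between the minima at the two ends of the path at M06-2X/def2-TZVP//B3LYP-D3(BJ)/def2-SVP in the gas phase.

The third level is treated in the same way. The calculation gives a barrier in electronic energy above the minimum at the reactant end of the path at ωB97M-V/def2-TZVP//B3LYP-D3(BJ)/def2-SVP in the gas phase that comes to 79.1 kcal/mol, and for the product end a reaction energy of 44.5 kcal/mol in electronic energy between the minima at the two ends of the path at ωB97M-V/def2-TZVP//B3LYP-D3(BJ)/def2-SVP in the gas phase. As for the shift, set against B3LYP-D3(BJ)/def2-SVP, ωB97M-V/def2-TZVP//B3LYP-D3(BJ)/def2-SVP lowers the barrier, counted from the minimum at the reactant end of the path, by 2.3 kcal/mol, both in electronic energy in the gas phase.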